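Bonds to make and break, by atom label, in this one: `C[CH2:1][C@@H:3](N)[C@H:7](C)[O:8]N>>C[CH2:1][C@H:7](C)[C@@H:3](N)[O:8]N`. A class here gathers steps in which the same bonds change; in this step a carbon-carbon bond forms, a carbon-oxygen bond forms, a carbon-carbon bond breaks and a carbon-oxygen bond breaks; its fellow members are steps that start from one molecule, from two public data sets, recomputed here. The sorting looks at the changing bonds and at which of them share an atom, at nothing beyond in the molecule; the members hold up to 10 non-hydrogen atoms.

To make: C7-C1 and C3-O8. To break: C3-C1 and C7-O8. C1 and O8 each change carbon: C1 moves from C3 to C7, and O8 moves from C7 to C3. The reactant is one neutral open chain with no ring in it. C1 is a methylene carbon with a methyl group on it, which makes it the attached end of the ethyl group on C3. C3 also carries an amino group and one hydrogen, and it is a stereocentre as drawn. Its neighbour C7 carries a methyl group, one hydrogen and O8, and it is a stereocentre too. O8 links C7 to a terminal amino group, so the reactant has an aminooxy group on C7 and an amino group on C3. At the saddle point C1, C3, C7 and O8 make a ring of four atoms. New in the product: C7 now bears the ethyl group through C1, and C3 now bears the aminooxy group through O8, so one carbon carries both the amino group and the aminooxy group.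

Geometries from B3LYP-D3(BJ)/def2-SVP; on them electronic energies in the gas phase, barriers from the minimum at the reactant end of the path. This step's barrier reads 94.6 kcal/mol at M06-2X/def2-TZVP and 93.7 kcal/mol at ωB97M-V/def2-TZVP, a move by -0.9 kcal/mol. Among the 95 steps of its class computed alike the median move is -1.0 kcal/mol; between -2.8 kcal/mol and -0.1 kcal/mol lie eight of ten: this step lies inside that span. Here the allowance outweighs the class's median move, -1.0 kcal/mol; for a next step computed alike expect the barrier at ωB97M-V/def2-TZVP within 1.8 kcal/mol of its barrier at M06-2X/def2-TZVP plus the class's median: the sum lay that near in eight of ten or more of the steps counted. If nothing is added, this step's barrier at M06-2X/def2-TZVP is 0.9 kcal/mol off the one at ωB97M-V/def2-TZVP; the class's median added gives a sum of 93.6 kcal/mol, 0.1 kcal/mol away: within the allowance. This step belongs to the 95 steps counted.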